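Two rival paths leave the same starting structure, `C[C@H:1]1[CH2:4][CH:9]=[N:5]1`, and they differ in the imine at their end: the Z-imine `[CH2:4]=[CH:9]/[N:5]=[CH:1]\C` on one path and the E-imine `[CH2:4]=[CH:9]/[N:5]=[CH:1]/C` on the other. The starting structure is a four-membered ring that carries one methyl group. Reading the ring atom by atom gives C1, C4, C9, N5 and back to C1, with the methyl group on C1 and a double bond between C9 and N5. Cutting C4-C1 turns this ring into an open chain running C4, C9, N5, C1, with the methyl group still on C1. That chain needs a new arrangement of its double bonds: C9-N5 drops to a single bond, while C4-C9 and N5-C1 each rise to a double bond. With labels, the Z-imine path reads `C[C@H:1]1[CH2:4][CH:9]=[N:5]1>>C/[CH:1]=[N:5]\[CH:9]=[CH2:4]`, and the E-imine path reads `C[C@H:1]1[CH2:4][CH:9]=[N:5]1>>C/[CH:1]=[N:5]/[CH:9]=[CH2:4]`. Both paths make these bond changes, and the names Z-imine and E-imine tell them apart. Each path is one reaction step with its own transition state.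

Three questions stay open. How far has the breaking bond come at each transition state? How high does each transition state stand above the reactant? And how do the two imines compare in energy?

Bond orders are Wiberg bond orders in the IAO basis, at B3LYP-D3(BJ)/def2-SVP. On the Z-imine path, C4-C1 has covered 46% of the way to its product bond order at the Z-imine transition state. On the E-imine path, C4-C1 has covered 43% of the way to its product bond order at the E-imine transition state.

The height of each saddle point comes next. The level is ωB97M-V/def2-TZVP//B3LYP-D3(BJ)/def2-SVP in the gas phase and the energies are given in electronic energy, unless something else is named; a barrier is counted from the reactant at its lowest located minimum. Going from the Z-imine path to the E-imine path lowers the barrier in electronic energy above the reactant at its lowest located minimum at ωB97M-V/def2-TZVP//B3LYP-D3(BJ)/def2-SVP in the gas phase by 6.9 kcal/mol, from 40.8 kcal/mol to 33.9 kcal/mol. With both barriers in place, the E-imine path is favoured over the Z-imine path, of the paths computed.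

What sets the two transition states apart? The breaking bond is the place to begin, with its progress on the two paths set side by side: the share of its change in bond order that C4-C1 has made at the Z-imine transition state, 46%, and that at the E-imine transition state, 43%, are about the same. Where along its path does each saddle point stand? In the calculation, the transition state is central in both paths.

The two products remain to be compared. For the pair of imines, the reaction energy in electronic energy between the separate, relaxed molecules of the two sides at ωB97M-V/def2-TZVP//B3LYP-D3(BJ)/def2-SVP in the gas phase on the Z-imine path, -2.4 kcal/mol, is higher than that on the E-imine path, -6.3 kcal/mol.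

A last question concerns the method behind the optimised geometries: what barriers does it give by itself? For that method, the barrier in electronic energy above the reactant at its lowest located minimum at B3LYP-D3(BJ)/def2-SVP in the gas phase on the Z-imine path, 37.5 kcal/mol, is higher than that on the E-imine path, 31.3 kcal/mol.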